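`C/[N:8]=[CH:1]/N.C=[CH:3][NH:4]N`

Student: Which bonds have to be made and broken between C1, N4, N8 and C3 in `C/[N:8]=[CH:1]/N.C=[CH:3][NH:4]N>>C=[CH:3][N:8](C)[C@H:1](N)[NH:4]N`, and how high is the barrier?

Tutor: What changes in this step is this: two carbon-nitrogen bonds form, a carbon-nitrogen bond breaks and a carbon-nitrogen double bond becomes a single bond; the class of this step holds steps that start from two molecules, taken from a public data set and computed anew, that share one pattern of such changes with it. For the class it counts which bonds change and which of them share an atom, nothing else in the molecules; no member has more than 10 non-hydrogen atoms.

C1-N4 forms, N8-C3 forms, N4-C3 breaks and C1-N8 drops to a single bond. Look at the two molecules in turn. In the one that holds C1 and N8, a double bond joins these two atoms. N8 carries a methyl group as its other substituent, and C1 carries one hydrogen and an amino group. In the other molecule, C3 carries one hydrogen, a double bond to a methylene end and a single bond to N4. N4 carries one hydrogen and an amino group. In the calculation, C1, N4, C3 and N8 form a ring of four atoms at the saddle point.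

In the product, N8 bears the methyl group, C3 and C1, each by a single bond. C3 now bears N8 in the place of N4. C1 bears its hydrogen, its amino group, N8 and N4, and it is drawn as a stereocentre with one configuration. N4 bears its hydrogen, its amino group and C1.

The two barriers are taken from the separated molecules; one level serves throughout, B3LYP-D3(BJ)/def2-SVP in the gas phase, for geometries and harmonic frequencies too; in this class two molecules meet at the saddle point. A barrier with zero-point energy is the electronic barrier plus the change in the energy that vibrations retain at absolute zero. This step's barrier: 57.5 kcal/mol in electronic energy, 58.8 kcal/mol with zero-point energy; the correction is +1.3 kcal/mol. Over 102 counted steps of the class: a median correction of +1.2 kcal/mol, +0.1 kcal/mol to +1.9 kcal/mol for four in five; this step's correction lies inside that range. On a further step of the class add 1.2 kcal/mol to the electronic barrier and keep a margin of 1.1 kcal/mol: that held in at least four of five counted steps. Checked on this step itself: 58.7 kcal/mol from the rule, 58.8 kcal/mol from the calculation, a distance of 0.1 kcal/mol, inside the margin.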